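The forecaster thought first of the atoms that must move. They all stand in this reaction: `ON/[C:9](=[N:2]/[C:7](=[O:10])[CH3:5])[NH2:6]>>[CH4:5].[H]/[N:6]=[C:9](\NO)[N:2]=[C:7]=[O:10]`. In the reactant C7 carries the methyl carbon C5 and the carbonyl oxygen O10, and C7 is joined to N2. N2 is double-bonded to C9, which also carries the amino nitrogen N6 and a hydroxylamino group, and H6 is one of the hydrogens on N6. Reading across the arrow, C5-H6 forms while N6-H6 and C5-C7 break, so methane leaves. C9-N6 rises to a double bond, C7-N2 rises to a double bond and C9-N2 drops to a single bond, which leaves an isocyanate on the remaining fragment.

The forecaster pictured one cyclic shift of H6 from N6 to C5. It reasoned that a carbon-carbon bond and a nitrogen-hydrogen bond would both have to be paid for. It judged that the isocyanate and the imine would repay that cost poorly. It argued that the methyl carbon would be a poor acceptor for the hydrogen, and it expected the barrier to stand above those of reactions with better hydrogen donors. Some relief should come from the hydroxylamino group on C9, which should push electron density toward N2. The forecaster expected C5-C7 to be stretched at the transition state but still intact. N6-H6 should be clearly lengthened, and the new C5-H6 bond should still be long. The forecaster concluded that the transition state would be central, with the partial bonds about equally formed and broken.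

Now to the energies. Barriers are counted from the minimum at the reactant end of the path; unless something else is named they are given in electronic energy, in the gas phase, at ωB97M-V/def2-TZVP//B3LYP-D3(BJ)/def2-SVP. The calculation gives a 67.0 kcal/mol barrier in electronic energy above the minimum at the reactant end of the path at ωB97M-V/def2-TZVP//B3LYP-D3(BJ)/def2-SVP in the gas phase. The blind forecast of 57.0 kcal/mol for the barrier in electronic energy above the minimum at the reactant end of the path at ωB97M-V/def2-TZVP//B3LYP-D3(BJ)/def2-SVP in the gas phase came out 10.0 kcal/mol too low. The same path closes with a reaction energy in electronic energy between the minima at the two ends of the path at ωB97M-V/def2-TZVP//B3LYP-D3(BJ)/def2-SVP in the gas phase that comes to 20.9 kcal/mol.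

Next, the geometry, starting with the bond that H6 leaves. The optimised structures have N6-H6 at 1.03 Å at the reactant end of the path and N6-H6 at 1.26 Å at the transition state. The forecast of 1.33 Å for N6-H6 came out 0.07 Å too long, which counts as a hit. The carbon-carbon bond that gives up the methyl group comes next, with C5-C7 at 1.51 Å at the reactant end of the path and C5-C7 at 2.19 Å at the transition state. The forecast of 2.15 Å for C5-C7 came out 0.04 Å too short, which counts as a hit. The new bond to the methyl carbon has C5-H6 at 1.43 Å and C5-H6 at 1.10 Å at the product end of the path.

Lengths tell only part of the story for a bench chemist, so the electrons come in here. By bond order is meant the Wiberg bond order in the IAO basis, by charge the IAO charge, at B3LYP-D3(BJ)/def2-SVP. At the saddle point the three bonds that form or break have C5-H6 with a bond order of 0.40 at the transition state, N6-H6 with a bond order of 0.47 and C5-C7 with a bond order of 0.34. Around the chain of atoms the structure shows C9-N6 with a bond order of 1.52, C9-N2 with a bond order of 1.21 and C7-N2 with a bond order of 1.55. The carbonyl group of the old acetyl unit has C7-O10 with a bond order of 1.90.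

The charges can be read atom by atom. The methyl carbon goes from C5 with a charge of -0.42 e at the reactant end of the path to C5 with a charge of -0.65 e at the transition state. The migrating hydrogen shows H6 with a charge of 0.30 e at the reactant end of the path and H6 with a charge of 0.24 e at the transition state.

How far has each bond come? C5-H6 stands at 41% of its change in bond order, and N6-H6 stands at 42% of its change in bond order. N6-H6 and C5-H6 are about equally far along at the transition state. C5-C7 stands at 66% of its change in bond order at the transition state. C5-C7 is further along than C5-H6 at the transition state, and C5-C7 is further along than N6-H6 at the transition state. The partial bonds are thus less equally formed and broken than the forecaster expected. On average the three forming and breaking bonds stand at 50% of their change in bond order at the transition state. The three bonds share a synchronicity of 0.84 at the transition state, and the path has a single stage. The blind forecast that the transition state would be central holds: this is a central transition state.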